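Read the groups off this drawing: `C/[N+:5]([CH2-:6])=[CH:1]/C.CO[CH:4]=[CH2:2]>>CO[C@@H:4]1[C@H:1](C)[N:5](C)[CH2:6][CH2:2]1`. The step drawn here, read from left to right, is a 1,3-dipolar cycloaddition of an azomethine ylide to an alkene. What is the left-hand molecule? It is neutral overall, with a formal plus charge on N5 and a formal minus charge on C6. You find a methyl group on N5, a methyl group on C1, and a bare methylene end at C6, while C1 is doubly bonded to N5. And its partner? That is an alkene with a methoxy group on C4 and a bare methylene end at C2. On the right stands one molecule, a pyrrolidine: a saturated ring of five atoms, one of them nitrogen. Which bonds are new? C1-C4 forms, joining the methyl-bearing carbon to the methoxy-bearing carbon, and C6-C2 forms, joining the two methylene ends. Which bonds are gone? None outright: C1-N5 drops to a single bond, and C4-C2 drops to a single bond. The product carries neither formal charge. C1 and C4 are stereocentres there, each with its configuration drawn. Both reaction energies are differences between the separate, relaxed molecules of the two sides, product side less reactant side; a single level serves throughout, B3LYP-D3(BJ)/def2-SVP in the gas phase, for geometries and harmonic frequencies too; throughout this class two molecules become one. The correction of this step is +5.7 kcal/mol: its reaction energy is -62.3 kcal/mol in electronic energy and -56.6 kcal/mol with zero-point energy. Every vibration keeps some energy even at absolute zero, its zero-point energy; two molecules end as one, so free motion has turned into further vibrations, and the product side holds more zero-point energy. Over all 22,029 computed steps in which two molecules become one, whatever their class, none larger than 28 non-hydrogen atoms, around a median of +4.5 kcal/mol, four in five of the corrections lie from +3.4 kcal/mol to +5.6 kcal/mol; so a step of no known class is estimated by its electronic reaction energy plus 4.5 kcal/mol, with 1.1 kcal/mol as the margin. That count is mostly of cycloadditions, though, and a whole class of any kind can lie outside its margin. For the 449 steps counted in this class alone the correction has a median of +5.2 kcal/mol and spans +4.6 kcal/mol to +6.3 kcal/mol in four cases of five; this step's own correction lies inside that range. On a further step of the class the estimate of the reaction energy with zero-point energy is its electronic reaction energy plus 5.2 kcal/mol, give or take 1.1 kcal/mol, as far as that range reaches from the median; both margins are on the correction between the two kinds of energy, neither on the level's own error. Worked on this step, the rule by the count of molecules gives -57.8 kcal/mol; computed: -56.6 kcal/mol; 1.2 kcal/mol apart, outside the count's margin of 1.1 kcal/mol. The class's rule yields -62.3 kcal/mol plus 5.2 kcal/mol, that is -57.1 kcal/mol, and leaves 0.5 kcal/mol to the computed -56.6 kcal/mol: inside the class's margin of 1.1 kcal/mol; here the class's rule comes nearer.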